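In `C[C:6]#[N+:5][S-:2]` a methyl group sits on C6, which is triple-bonded to N5; N5 carries the formal positive charge and its neighbour S2, the terminal atom, carries the formal negative charge. In `C[C:3](C)=[CH:9]C1CC1` the double bond joins C3, which bears two methyl groups, to C9, which bears one hydrogen and a cyclopropyl group. The product is `C[C:6]1=[N:5][S:2][C:3](C)(C)[C@@H:9]1C1CC1`. As drawn, from left to right, this step is a 1,3-dipolar cycloaddition of a nitrile sulfide to an alkene. Two bonds form: C6-C9 joins the methyl-bearing carbon of the nitrile sulfide to the cyclopropyl-bearing carbon of the alkene, and S2-C3 joins the sulfur to the carbon with the two methyl groups. C9-C3 drops to a single bond. C6-N5, a triple bond in the reactant, stands as a double bond in the product. The atoms C6, N5, S2, C3 and C9 make up a five-membered ring in the product, which is drawn with no formal charges. C9 there has four different substituents, and the drawing gives it one defined configuration. No structure was relaxed in a solvent model: each such model acts on the gas-phase geometries as they are; all barriers rest on electronic energies from B3LYP-D3(BJ)/def2-SVP; a barrier is counted from the separated molecules. This step's barrier is 7.4 kcal/mol in the gas phase and 10.9 kcal/mol in a conductor-like polarizable continuum model of acetonitrile, a shift of +3.5 kcal/mol with the change of medium. Looking at all 570 counted steps of this class, a median shift of +2.6 kcal/mol is found, and a span of +1.7 kcal/mol to +4.4 kcal/mol for eight of ten; this step is one of the counted; it lies within that span. If a further step of this class is in question, add 2.6 kcal/mol to its barrier in the gas phase to estimate the one in the conductor-like model of acetonitrile; the margin that goes with the estimate is 1.8 kcal/mol, the farthest that the span runs from its median; the margin tells how well the one medium's barrier can stand in for the other's, nothing on the continuum model's accuracy; with 1.8 kcal/mol of margin on 2.6 kcal/mol, eight cases of ten share the sign of the shift, while its size runs from +1.7 kcal/mol to +4.4 kcal/mol. This step's barrier by the rule is 7.4 kcal/mol plus 2.6 kcal/mol, which is 10.0 kcal/mol, beside 10.9 kcal/mol computed in the conductor-like model of acetonitrile; the gap, 0.9 kcal/mol, lies inside the margin; with nothing added the gap would be 3.5 kcal/mol.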